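`N#CC[S@:6]([S:3][CH3:9])=[O:4]`

As drawn, sulfur S6 carries three groups: a cyanomethyl group, the oxygen O4 and the other sulfur, S3; S3 in turn carries a methyl group, whose carbon is C9 and one of whose hydrogens is H9. The step as drawn is `N#CC[S@:6]([S:3][CH3:9])=[O:4]>>[CH2:9]=[S:3].N#CC[S:6][OH:4]`. As drawn, from left to right, this step is a syn elimination of a thiosulfinate over five centres, giving a thiocarbonyl compound and a sulfenic acid. On the left stands one molecule, the thiosulfinate `[CH3:9][S:3][S@:6](=[O:4])CC#N`, with S6 drawn as a stereocentre. On the right stand two: thioformaldehyde `[CH2:9]=[S:3]`, made up of C9, its two remaining hydrogens and S3, and the sulfenic acid `N#CC[S:6][OH:4]`, in which S6 bears the cyanomethyl group and O4, and O4 bears the former H9. H9 passes from C9 to O4: H9-C9 breaks and the new bond H9-O4 forms. S3-S6 also breaks. C9-S3 rises to a double bond, and S6-O4 drops to a single bond. Reaction energies are differences between the separate, relaxed molecules of the two sides; both levels are run on one set of geometries, from B3LYP-D3(BJ)/def2-SVP; the energies are electronic, in the gas phase. This step's reaction energy reads 19.6 kcal/mol at B3LYP-D3(BJ)/def2-SVP and 23.4 kcal/mol at ωB97M-V/def2-TZVP, a shift of +3.8 kcal/mol. Among the 83 steps counted for this class, the same change of level shifts the reaction energy by +4.9 kcal/mol in the median, by +2.8 kcal/mol to +6.3 kcal/mol in eight of ten; this step, one of those counted, lies inside that span. For a further step of this class, add 4.9 kcal/mol to the value at B3LYP-D3(BJ)/def2-SVP, and the result estimates its reaction energy at ωB97M-V/def2-TZVP, with a margin of 2.1 kcal/mol (how far the span above reaches from its median); the margin is on the shift between the two levels alone, not on how accurate either level is. Worked on this step, 19.6 kcal/mol plus 4.9 kcal/mol makes 24.5 kcal/mol; the value computed at ωB97M-V/def2-TZVP is 23.4 kcal/mol, a gap of 1.1 kcal/mol, inside the margin.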